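Look at the reactant `[CH2:1]=[CH:6][CH2:8][O:10][c:7]1cc[cH:4][c:11](OC(F)(F)F)[cH:9]1` with me. You see a six-membered carbon ring that carries two oxygen substituents. One is an allyl ether: O10 sits on ring carbon C7 and is bonded to the methylene C8, which leads on to C6 and then to the terminal methylene C1. The other is a trifluoromethoxy group on C11. Which ring carbon lies between these two positions? It is C9, bonded to C7 on one side and to C11 on the other, and it carries a hydrogen.

Now read the product `[CH2:8]=[CH:6][CH2:1][C@@H:9]1[C:7](=[O:10])C=C[CH:4]=[C:11]1OC(F)(F)F`. The C9-C1 bond forms, and the O10-C8 bond breaks. C7-O10 rises to a double bond, and so a ketone stands where the ether was. In the allyl chain C8-C6 rises to a double bond, while C6-C1 drops to a single bond. C9 now holds four single bonds and is a stereocentre, with the allyl group attached through C1.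

What does the saddle point look like? Six of the labelled atoms, C1, C6, C8, O10, C7 and C9, form a ring there, in a chair shape. C4-C11 is a changing bond that lies outside this ring.

Before any energy you need the convention: the level is B3LYP-D3(BJ)/def2-SVP in the gas phase and the energies are given in electronic energy, unless something else is named; a barrier is counted from the reactant at its lowest located minimum. The saddle point and both minima were optimised at this level, and every other level is a single point on those structures.

What is open? How much does the barrier differ when you go to each of the other levels? And what is the part of the dispersion term?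

Take the dispersion term to begin with: at B3LYP-D3(BJ)/def2-SVP, in electronic energy, the D3(BJ) dispersion term lowers the barrier, counted from the reactant at its lowest located minimum, by 3.8 kcal/mol. Next, a second basis set without that term: in electronic energy in the gas phase, the change from B3LYP-D3(BJ)/def2-SVP to B3LYP/6-31G(d)//B3LYP-D3(BJ)/def2-SVP raises the barrier, counted from the reactant at its lowest located minimum, by 1.8 kcal/mol. Then keep the term and go to the triple-zeta basis set: in electronic energy in the gas phase, the change from B3LYP-D3(BJ)/def2-SVP to B3LYP-D3(BJ)/def2-TZVP//B3LYP-D3(BJ)/def2-SVP lowers the barrier, counted from the reactant at its lowest located minimum, by 1.5 kcal/mol. As for the remaining level, in electronic energy in the gas phase, the change from B3LYP-D3(BJ)/def2-SVP to ωB97X-D/def2-TZVP//B3LYP-D3(BJ)/def2-SVP raises the barrier, counted from the reactant at its lowest located minimum, by 6.4 kcal/mol.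

How high is the barrier itself at each level? In the calculation, the barrier in electronic energy above the reactant at its lowest located minimum in the gas phase, always with the saddle point and the minima on both sides as optimised at B3LYP-D3(BJ)/def2-SVP, comes to 33.2 kcal/mol at B3LYP-D3(BJ)/def2-SVP, 35.0 kcal/mol at B3LYP/6-31G(d), 37.0 kcal/mol at B3LYP/def2-SVP, 31.7 kcal/mol at B3LYP-D3(BJ)/def2-TZVP and 39.6 kcal/mol at ωB97X-D/def2-TZVP.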